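`CC(=O)[CH:3]=[N+:9]=[N-:8].CCC[C:4](C)=[CH2:6]`

Student: How do I follow this reaction from the drawing along its path?

Tutor: Start with the drawing and read off what sits on each atom that reacts. In the diazo compound, C3 carries one hydrogen and an acetyl group, so a carbonyl group stands right next to it, and C3 is joined by a double bond to N9. N9 bears the formal positive charge and is joined in turn to the terminal N8, which bears the formal negative charge. In the alkene, C4 and C6 are joined by a double bond. C4 carries a methyl group and a propyl chain, and C6 is a methylene end. Here is the step as drawn: `CC(=O)[CH:3]=[N+:9]=[N-:8].CCC[C:4](C)=[CH2:6]>>CCC[C@:4]1(C)[C@H:3](C(C)=O)[N:9]=[N:8][CH2:6]1`.

On the right of the arrow, C3 is joined to C4 and N8 is joined to C6, so a ring of five atoms closes, made of C3, C4, C6, N8 and N9. Two bonds form, C3-C4 and N8-C6. C3-N9 drops to a single bond, and C4-C6 drops to a single bond. The acetyl group, the methyl group and the propyl chain stand on both sides of the arrow as they are. The step drawn here, read from left to right, is a 1,3-dipolar cycloaddition of a diazo compound to an alkene.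

With the structures read, turn to the energy along the path and to the two bonds that form. Unless something else is named, an energy here is an electronic energy at B3LYP-D3(BJ)/def2-SVP in the gas phase and a barrier is counted from the complex of the two partners. Charges are IAO charges and bond orders are Wiberg bond orders in the IAO basis. Look at the gap between C3 and C4 and at the gap between N8 and C6. At 23% of the stretch of the path in which the bonds change, the electronic energy at B3LYP-D3(BJ)/def2-SVP in the gas phase is 20.3 kcal/mol above the complex of the two partners, with C3-C4 at 2.49 Å (bond order 0.14), N8-C6 at 2.32 Å (0.17).

Where does the transition state lie? 43% of the stretch of the path in which the bonds change lies before the transition state. How high is the barrier? The calculation gives a barrier that comes to 24.3 kcal/mol in electronic energy above the complex of the two partners at B3LYP-D3(BJ)/def2-SVP in the gas phase. Beside it stands a barrier that comes to 27.2 kcal/mol in electronic energy above the complex of the two partners at ωB97M-V/def2-TZVP//B3LYP-D3(BJ)/def2-SVP in the gas phase. How far have the bond changes come at the transition state? Judged by how far the bond changes have come at the transition state, 38% on average (under 40% early, over 60% late), the transition state is early; the per cent of the stretch says where it lies on the way, which is another measure. Along the path the bonds change in one stage. In the optimised structure of the transition state, the reacting atoms form a ring of five atoms. That structure is s-trans: the carbonyl group on C3 has its oxygen on the side of its bond to C3 away from the double bond C3-N9.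

Now look again at C3-C4 and N8-C6. At 76% of the stretch of the path in which the bonds change, the electronic energy at B3LYP-D3(BJ)/def2-SVP in the gas phase is 11.2 kcal/mol above the complex of the two partners, with C3-C4 at 1.94 Å (bond order 0.73), N8-C6 at 1.80 Å (0.79). The path goes on beyond the point at 76% of that stretch: the energy there is still 26.3 kcal/mol above the minimum at the product end of the path. The step has a -15.1 kcal/mol reaction energy in electronic energy between the minima at the two ends of the path at B3LYP-D3(BJ)/def2-SVP in the gas phase. On the same geometries the more reliable ωB97M-V/def2-TZVP gives this step a reaction energy of -23.3 kcal/mol.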